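The forecaster thought of electron density the moment it saw these two molecules. We put them on the board: `Cl/[CH:2]=[CH:9]/[CH:6]=[O:5].CO/[CH:8]=[CH:1]/C>>CO[C@@H:8]1[O:5][CH:6]=[CH:9][C@@H:2](Cl)[C@H:1]1C`.

The step drawn here, read from left to right, is a hetero-Diels-Alder reaction of a heterodiene with an alkene. The group on the alkene carbon without the donor sits under the heterodiene's two inner atoms, and the donor group on the alkene points away from them. Partner A is `[O:5]=[CH:6]/[CH:9]=[CH:2]/Cl`, which bears C2, O5, C6 and C9, and partner B is `C/[CH:1]=[CH:8]/OC`, which bears C1 and C8.

Let us read the drawing before anything else. C2 stays bonded to its chlorine, C1 keeps its methyl group and C8 keeps its methoxy group. Two bonds form, C2-C1 and O5-C8, and the product has a six-membered ring made of O5, C6, C9, C2, C1 and C8. In that ring C9-C6 rises to a double bond, while C2-C9, C6-O5 and C1-C8 each drop to a single bond.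

Now the density. The forecaster reasoned that the methoxy group on C8 would push density onto C1 and make C1 the nucleophilic end. It reasoned that O5 would pull density out of the chain and that C2 would be the electrophilic end. The chlorine on C2 should add to that pull. The forecaster concluded that C2-C1 should be well developed at the transition state and that O5-C8 should lag. C8 should carry positive character and should be slow to close until the carbon-carbon bond is nearly made. The forecaster guessed one length for C2-C1 and a greater one for O5-C8. The forecaster judged that a structure with one bond fairly advanced and the other barely begun should count as central.

The height of the climb needed a separate thought. The forecaster assumed that additions of this kind would be thermally accessible and would still need heating. The chlorine should help a little, and the methyl on C1 should help electronically and should also get in the way. The forecaster guessed a single figure for the barrier above the complex of the two partners.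

Now we open the calculation, and we take the geometry before any energy. We trace the path on the board from one end to the other. The path has a single stage. The saddle point on it carries a single imaginary frequency of 482i cm-1.

Begin with the carbon-carbon contact. The optimised structure has C2-C1 measuring 2.01 Å at the transition state. The forecast of 2.05 Å for C2-C1 came out 0.04 Å too long, which counts as a hit.

Then comes the contact to oxygen, with O5-C8 measuring 2.30 Å. The forecast of 2.45 Å for O5-C8 came out 0.15 Å too long, which counts as a hit.

We set beside these two C2-C1 measuring 1.54 Å at the product end of the path and O5-C8 measuring 1.43 Å.

Lengths are one ruler, and we want a second one: bond orders are Wiberg bond orders in the IAO basis and charges are IAO charges, at B3LYP-D3(BJ)/def2-SVP. The saddle point has C2-C1 with a bond order of 0.49 at the transition state and O5-C8 with a bond order of 0.20. On partner A we write down C9-C6 with a bond order of 1.36, C2-C9 with a bond order of 1.34 and C6-O5 with a bond order of 1.53. On partner B we write down C1-C8 with a bond order of 1.36.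

How far along does that put the two new bonds? C2-C1 stands at 50% of its change in bond order, and O5-C8 stands at 21% of its change in bond order. The two forming bonds have made 35% of their change in bond order on average. The blind forecast that the transition state would be central does not hold: the transition state is early.

The pair of new bonds has two further descriptions on our board. The structure has a synchronicity of 0.59 at the transition state. The imaginary mode gives the other one. Of the stretching of the two forming bonds in the imaginary mode, C2-C1 makes up 86%.

We go back for a moment to the two separate molecules and their frontier orbitals. Partner B has the HOMO of partner B at -5.8 eV at B3LYP-D3(BJ)/def2-SVP and the LUMO of partner B at 0.9 eV at B3LYP-D3(BJ)/def2-SVP. Partner A has the HOMO of partner A at -7.3 eV at B3LYP-D3(BJ)/def2-SVP and the LUMO of partner A at -2.3 eV at B3LYP-D3(BJ)/def2-SVP. Across the pair, the gap from the HOMO of partner B to the LUMO of partner A at B3LYP-D3(BJ)/def2-SVP, 3.6 eV, is smaller than the gap from the HOMO of partner A to the LUMO of partner B at B3LYP-D3(BJ)/def2-SVP, 8.2 eV.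

Now we turn to the energies, and the convention goes on the board: here the level is M06-2X/def2-TZVP//B3LYP-D3(BJ)/def2-SVP in the gas phase, energies are told in electronic energy and a barrier is measured from the complex of the two partners, save where something else is named. For the step as a whole the calculation gives a -34.2 kcal/mol reaction energy at M06-2X/def2-TZVP//B3LYP-D3(BJ)/def2-SVP in the gas phase, in electronic energy, between the minima at the two ends of the path.

Each molecule has to change its shape to reach the saddle point, and that has a price. The electronic distortion energy of partner A at B3LYP-D3(BJ)/def2-SVP in the gas phase, 18.8 kcal/mol, is larger than that of partner B, 13.0 kcal/mol. Next on the board comes an electronic interaction energy of -22.8 kcal/mol between the two distorted partners at the transition state at B3LYP-D3(BJ)/def2-SVP in the gas phase.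

That leaves the barrier itself, and we ask how high it stands. Keeping the structures of the saddle point and of the minima on both sides as B3LYP-D3(BJ)/def2-SVP gave them, the barrier in electronic energy above the complex of the two partners in the gas phase is 15.2 kcal/mol at B3LYP-D3(BJ)/def2-SVP, 17.0 kcal/mol at M06-2X/6-31G(d), 13.9 kcal/mol at PBE0-D3(BJ)/def2-TZVP, 18.4 kcal/mol at ωB97X-D/6-311+G(d,p) and 18.4 kcal/mol at M06-2X/def2-TZVP. The blind forecast of 21.0 kcal/mol for the barrier in electronic energy above the complex of the two partners at M06-2X/def2-TZVP//B3LYP-D3(BJ)/def2-SVP in the gas phase came out 2.6 kcal/mol too high.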